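Let us put the step on the board: `c1(-c2nn[c:3](cc2)[O-:5])ccc(cc1)-n1c2c(nc1)CCCC2.[CH2:9](c1ccc(F)cc1)[Br:1]>>c1c(-n2cnc3c2CCCC3)ccc(c1)-c1nn[c:3]([O:5][CH2:9]c2ccc(cc2)F)cc1.[Br-:1]`. In the substrate, O5 is the anionic oxygen, and it sits on C3, a ring carbon with a ring nitrogen as one neighbour and a ring carbon bearing hydrogen as the other. That ring holds two nitrogens side by side, and across from C3 it carries a benzene ring, which links on to a fused ring system with two further nitrogens. In the fluorobenzyl bromide, C9 is a methylene carbon bearing Br1 and a benzene ring, and the fluorine stands across that ring from C9. In kind, the step is a halide displacement at carbon by an aryloxide. Two bonds are at stake: O5-C9 forms and C9-Br1 breaks. In the product, O5 is bonded to both C3 and C9, and Br1 stands alone as bromide.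

What do these two bonds look like at the transition state, where one carbon is shared by the bond that forms and the bond that breaks? We want the lengths there, and we want them beside the lengths on the two sides of the step. For those two sides we have C9-Br1 of length 1.98 Å at the reactant end and an O5-C9 distance of 1.46 Å at the path's product end. The transition state shows 2.07 Å for O5-C9 and 2.47 Å for C9-Br1 in the transition structure.

Now for the bonds themselves: GFN2-xTB gave charges and Wiberg bond orders. How far has each bond changed at the saddle point, and what do we find for O5-C3, which is drawn the same on both sides? We find O5-C9 with a bond order of 0.28 at the saddle and C9-Br1 with a bond order of 0.49. Next to them stands O5-C3 with a bond order of 1.40.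

How do O5, C9 and Br1 line up around C9? The computed structure has an angle O5-C9-Br1 of 166° at the saddle point. And which partner gives electrons? The substrate has given up charge at the saddle point, and the fluorobenzyl bromide has taken up charge at the transition state.

We turn to the energy. A neural network potential named OrbMol v2 produced both energies and geometries. For the numbers that come next, the measure is gas-phase free energy (Grimme's treatment of low modes, 1 atm and 298 K), from the complex of both partners, save where noted. How high is this step? The computation gives a 14.9 kcal/mol barrier. The barrier rests on one starting conformer. The potential stands in for ωB97M-V in def2-TZVPD.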